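The forecaster had before it the two drawn molecules, the list of bonds that change, and the question to be answered; it had no geometry, no energy and no electron count from any calculation. The whole reaction is `N#C[C:5]#[N+:3][O-:8].COC(=O)[C:7](F)=[CH2:1]>>COC(=O)[C@:7]1(F)[C:5](C#N)=[N:3][O:8][CH2:1]1`. As for the names used below, partner A is `N#C[C:5]#[N+:3][O-:8]`, which bears N3, C5 and O8, and partner B is `[CH2:1]=[C:7](F)C(=O)OC`, which bears C1 and C7. Read from the drawing, C5-C7 forms and O8-C1 forms, so a ring closes. The product is an isoxazoline with five ring atoms, in which C7 carries the fluorine and the ester group and C5 keeps the cyano group.

From these structures the forecaster reasoned that the cyano group should make partner A reactive. It reasoned that partner B would be a poor source of electrons as well, so that neither partner should donate readily to the other. The forecaster concluded that the barrier would be neither trivial nor forbidding, with some stabilisation of the reactant complex expected to be paid back on the way up. The forecaster thought that the carbon-carbon contact should be the tighter of the two at the saddle point, and that the oxygen contact to the methylene end would remain the wider one. Both distances were expected to stay beyond the lengths of finished bonds. On the position along the path the forecaster committed to a central transition state.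

The geometry comes first. In the optimised saddle point the reacting atoms form a ring of five atoms and the ester carbonyl group is s-cis to the reacting C1-C7 double bond, with C5-C7 measuring 2.22 Å at the transition state. The forecast of 2.20 Å for C5-C7 is 0.02 Å shorter than the calculated value and counts as a hit. The other new contact appears as O8-C1 measuring 2.21 Å. For this distance, the forecast of 2.40 Å for O8-C1 is 0.19 Å longer than the calculated value. For reference, the finished ring has C5-C7 measuring 1.52 Å at the product end of the path and O8-C1 measuring 1.45 Å.

How the electrons have moved needs a definition: by bond order is meant the Wiberg bond order in the IAO basis, by charge the IAO charge, at B3LYP-D3(BJ)/def2-SVP. On that measure, the bond order of C5-C7 at the transition state, 0.28, and that of O8-C1, 0.27, are about the same. The calculation further finds that the two forming bonds have made 30% of their change in bond order on average at the transition state, and the saddle point has a synchronicity of 0.99 at the transition state. Concerning the course of the path, along the path the bonds change in one stage. Regarding where the saddle point lies, the blind forecast that the transition state would be central does not hold: this is an early transition state.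

The transfer of charge between the partners is also on hand: partner A has taken up 0.06 e of charge at the transition state. Among the frontier orbitals, the gap from the HOMO of partner A to the LUMO of partner B at B3LYP-D3(BJ)/def2-SVP, 6.9 eV, is larger than the gap from the HOMO of partner B to the LUMO of partner A at B3LYP-D3(BJ)/def2-SVP, 5.3 eV.

The energies remain, and their convention must be fixed: barriers are counted from the complex of the two partners; unless something else is named they are given in free energy (harmonic, 1 M), in the gas phase, at B3LYP-D3(BJ)/def2-TZVP//B3LYP-D3(BJ)/def2-SVP. The electronic barrier can be taken apart into its contributions: the 22.7 kcal/mol of electronic energy to distort partner A, the 5.3 kcal/mol of electronic energy to distort partner B and the electronic interaction energy of -16.2 kcal/mol between them add up to the barrier of 11.8 kcal/mol in electronic energy above the separated molecules at B3LYP-D3(BJ)/def2-SVP in the gas phase. The ring closure itself comes with a reaction energy of -23.7 kcal/mol in free energy (harmonic, 1 M) between the minima at the two ends of the path at B3LYP-D3(BJ)/def2-TZVP//B3LYP-D3(BJ)/def2-SVP in the gas phase. A check with another functional yields a barrier of 23.0 kcal/mol in free energy (harmonic, 1 M) above the complex of the two partners at ωB97X-D/6-311+G(d,p)//B3LYP-D3(BJ)/def2-SVP in the gas phase. The reference value is a barrier of 20.7 kcal/mol in free energy (harmonic, 1 M) above the complex of the two partners at B3LYP-D3(BJ)/def2-TZVP//B3LYP-D3(BJ)/def2-SVP in the gas phase. The blind forecast of 17.0 kcal/mol for the barrier in free energy (harmonic, 1 M) above the complex of the two partners at B3LYP-D3(BJ)/def2-TZVP//B3LYP-D3(BJ)/def2-SVP in the gas phase lies 3.7 kcal/mol under the calculated value. For steps of this kind the more reliable ωB97M-V/def2-TZVP puts the reaction energy about 12 kcal/mol lower than B3LYP-D3(BJ)/def2-TZVP does, which would make it about -36 kcal/mol in free energy for this step.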